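`COc1ccc(-[c:6]2[n:9][n:10][cH:11][n:4][n:2]2)cc1.C[C:8]#[CH:3]`

Two bonds have to be made, C6-C8 and C11-C3, and the reaction as drawn marks no bond as broken outright: `COc1ccc(-[c:6]2[n:9][n:10][cH:11][n:4][n:2]2)cc1.C[C:8]#[CH:3]>>COc1ccc([C@@:6]23[N:9]=[N:10][C@@H:11]([N:4]=[N:2]2)[CH:3]=[C:8]3C)cc1`.

The step drawn here, read from left to right, is a Diels-Alder reaction of an azine with an alkyne.

What are the two molecules? The azine is a six-membered ring of two carbons and four nitrogens, running C6, N9, N10, C11, N4, N2 and back to C6. C6 carries a para-methoxyphenyl group and C11 a hydrogen. The alkyne is propyne: C8 bears the methyl group and C3 a hydrogen.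

Which atom bonds to which? C6, the ring carbon with the aryl group, bonds to C8, the alkyne carbon with the methyl group. C11, the ring carbon with the hydrogen, bonds to C3, the alkyne carbon with the hydrogen.

What becomes of the bonds already there? C6-N2, C6-N9, N4-C11 and N10-C11 each drop to a single bond. N2-N4 and N9-N10 each rise to a double bond. The triple bond C8-C3 becomes a double bond.

What is new in the product? It is a bicycle in which three two-atom bridges, N9-N10, N2-N4 and C8-C3, join C6 to C11. C6 and C11 are now saturated bridgeheads, bearing the aryl group and a hydrogen, and C8 and C3 are alkene carbons, bearing the methyl group and a hydrogen.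

On geometries from B3LYP-D3(BJ)/def2-SVP throughout: electronic energies in the gas phase, with barriers from the separated molecules.

This step's barrier reads 13.9 kcal/mol at B3LYP-D3(BJ)/def2-SVP and 16.6 kcal/mol at B3LYP-D3(BJ)/def2-TZVP, a move by +2.7 kcal/mol.

In its class 182 steps are computed alike, median move +3.0 kcal/mol; eight of ten of those steps lie between +2.5 kcal/mol and +4.0 kcal/mol: this step lies inside that span.

For a next step of this class computed alike, add the class's median to its barrier at B3LYP-D3(BJ)/def2-SVP and allow 1.0 kcal/mol either way for the barrier at B3LYP-D3(BJ)/def2-TZVP: in the class itself that held for eight of ten or more of the steps.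

If nothing is added, this step's barrier at B3LYP-D3(BJ)/def2-SVP is 2.7 kcal/mol off the one at B3LYP-D3(BJ)/def2-TZVP; the median puts the sum at 16.9 kcal/mol, a distance of 0.3 kcal/mol: within the allowance.

The 182 steps counted include this step.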